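In `[CH:5]#[N+:2][S-:8].FC(F)(F)[C:1]#[N:3]>>FC(F)(F)[c:1]1[s:8][n:2][cH:5][n:3]1`, the bonds that have to be made are C5-N3 and S8-C1. The step drawn here, read from left to right, is a 1,3-dipolar cycloaddition of a nitrile sulfide to a nitrile. The nitrile sulfide `[CH:5]#[N+:2][S-:8]` is a chain of three heavy atoms: C5 carries one hydrogen and is triple-bonded to N2, which bears a formal positive charge, and N2 is singly bonded to S8, which bears a formal negative charge. Its partner, `FC(F)(F)[C:1]#[N:3]`, is trifluoroacetonitrile: C1 carries the trifluoromethyl group and is triple-bonded to N3, which has no other substituent. The product, `FC(F)(F)[c:1]1[s:8][n:2][cH:5][n:3]1`, is a thiadiazole, a five-membered ring with one trifluoromethyl group. In it, C5-N3 joins the carbon end of the nitrile sulfide to the nitrile nitrogen, and S8-C1 joins the sulfur end to the nitrile carbon. No bond drawn on the reactant side is gone: C5-N2 and N3-C1, triple bonds there, stand as ring bonds in the product. As drawn, the product is neutral at every atom, N2 and S8 included. A reaction energy is the difference between the separate, relaxed molecules of the two sides; both levels are run on one set of geometries, from B3LYP-D3(BJ)/def2-SVP; all energies are electronic energies in the gas phase. This step's reaction energy reads -63.0 kcal/mol at M06-2X/def2-TZVP and -67.0 kcal/mol at ωB97M-V/def2-TZVP: the reaction energy shifts by -4.0 kcal/mol. For this class (61 counted steps), the same change of level shifts the reaction energy by -5.0 kcal/mol in the median, by -5.6 kcal/mol to -4.2 kcal/mol in eight of ten; this step is among those counted and lies over that span. Given a further step of the class, the estimate of the reaction energy at ωB97M-V/def2-TZVP is the value at M06-2X/def2-TZVP less 5.0 kcal/mol, allowing 0.8 kcal/mol, that span's farthest reach from its median; such a margin covers the move from one level to the other and says nothing of the error left at the second. On this step: -63.0 kcal/mol less 5.0 kcal/mol gives -68.0 kcal/mol; at ωB97M-V/def2-TZVP the calculation gives -67.0 kcal/mol; the difference, 1.0 kcal/mol, is outside the margin.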